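The forecaster could see the structures, the bonds that change, the level, the medium and the question asked, and it could see no number of the calculation. The step as drawn is `C[Si](C)(C)[C:4]([C@H:3](F)[CH2:6][CH:7]=[CH2:9])=[CH2:2]>>C[Si](C)(C)/[C:4](=[CH:3]/F)[CH2:2][CH2:9][CH:7]=[CH2:6]`. As drawn, from left to right, this step is a Cope rearrangement. In the reactant, C3 carries the fluorine and is joined to C4, which carries the trimethylsilyl group and a double bond to C2. C3 is also joined to C6, C6 is joined to C7, and C7 is double-bonded to C9. The bond C6-C3 breaks and the bond C9-C2 forms. C3-C4 and C7-C6 each rise to a double bond, while C4-C2 and C9-C7 each drop to a single bond. The path in question passes through a boat: the six atoms C2, C4, C3, C6, C7 and C9 lie roughly as in the boat form of cyclohexane.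

The forecaster reasoned that a boat would hold the two allyl halves eclipsed over one another. It expected that arrangement to cost energy against the staggered form, and it assumed that the unsubstituted boat barrier would be the starting point. The forecaster reasoned that C4 would carry partial radical character at the saddle point and that the trimethylsilyl group would stabilize it, which should lower the barrier. The fluorine on C3 should polarize and weaken the breaking bond, and it should stabilize the incipient allyl fragment. The forecaster concluded that the barrier should come out below the unsubstituted starting point. The same fluorine was thought to make the breaking bond longer than the forming one at the saddle point. The forecaster pictured a saddle with both bonds partly made or partly broken. The forecaster judged that the product would trade an alkyl fluoride for a vinyl fluoride, while the alkene substitution would stay essentially unchanged. It concluded that the step should be close to thermoneutral and that the transition state should lie near the middle of the path.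

The optimised saddle point has a single imaginary frequency of 519i cm-1. Of the stretching of the two forming and breaking bonds in the imaginary mode, C9-C2 makes up 48%. The breaking bond goes from a C6-C3 distance of 1.53 Å at the reactant end of the path to a C6-C3 distance of 2.20 Å at the transition state. The forecast of 2.25 Å for C6-C3 proved 0.05 Å too long, which counts as a hit. The new bond ends the path with a C9-C2 distance of 1.55 Å at the product end of the path and passes through a C9-C2 distance of 2.25 Å at the transition state. The forecast of 2.15 Å for C9-C2 proved 0.10 Å too short, which counts as a hit. Side by side, C9-C2 at the transition state, 2.25 Å, is longer than C6-C3, 2.20 Å.

Charges are IAO charges and bond orders are Wiberg bond orders in the IAO basis, at B3LYP-D3(BJ)/def2-SVP. The two bonds that form and break show a C9-C2 bond order of 0.38 at the transition state and a C6-C3 bond order of 0.39. On the way to the new double bonds stand a C7-C6 bond order of 1.46 and a C3-C4 bond order of 1.41. The two bonds on the way to single bonds show a C9-C7 bond order of 1.49 and a C4-C2 bond order of 1.46. One end of the new bond carries -0.27 e on C2 at the reactant end of the path and then -0.25 e on C2 at the transition state. Its partner atom carries -0.29 e on C9 at the reactant end of the path and then -0.27 e on C9 at the transition state. C9-C2 has made 38% of its change in bond order, and C6-C3 has made 60% of its change in bond order. C6-C3 is further along than C9-C2 at the transition state. Along the path the bonds change in one stage. The two forming and breaking bonds have made 49% of their change in bond order on average at the transition state, and the calculation gives a synchronicity of 0.78 at the transition state. The blind forecast that the transition state would be central holds: the transition state is central.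

For the energetics, energies are given in electronic energy with zero-point energy at ωB97M-V/def2-TZVP//B3LYP-D3(BJ)/def2-SVP in the gas phase and a barrier is counted from the reactant at its lowest located minimum, unless something else is named. Between the two ends of the step the calculation gives a 0.6 kcal/mol reaction energy in electronic energy with zero-point energy between the reactant and the product, each at its lowest located minimum at ωB97M-V/def2-TZVP//B3LYP-D3(BJ)/def2-SVP in the gas phase. A continuum medium comes next. The barrier, counted from the reactant at its lowest located minimum, moves by 0.6 kcal/mol on the way from the gas phase into the SMD (solvation model based on density) continuum model of acetonitrile, at B3LYP-D3(BJ)/def2-SVP, in electronic energy: the two values count as about the same. Likewise, the barrier, counted from the reactant at its lowest located minimum, moves by 0.4 kcal/mol on the way from the gas phase into the SMD (solvation model based on density) continuum model of toluene, at B3LYP-D3(BJ)/def2-SVP, in electronic energy: the two values count as about the same. Across the methods, in the calculation, keeping the structures of the saddle point and of the minima on both sides as B3LYP-D3(BJ)/def2-SVP gave them, the barrier in electronic energy with zero-point energy above the reactant at its lowest located minimum in the gas phase is 38.8 kcal/mol at B3LYP-D3(BJ)/def2-SVP, 43.7 kcal/mol at B3LYP/6-31G(d), 39.9 kcal/mol at PBE0-D3(BJ)/def2-TZVP, 45.6 kcal/mol at ωB97X-D/6-311+G(d,p) and 46.0 kcal/mol at ωB97M-V/def2-TZVP. The blind forecast of 38.0 kcal/mol for the barrier in electronic energy with zero-point energy above the reactant at its lowest located minimum at ωB97M-V/def2-TZVP//B3LYP-D3(BJ)/def2-SVP in the gas phase proved 8.0 kcal/mol too low.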